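Which bonds have to be made and broken in `[CH:6]#[N+:8][CH2-:2].CO/[CH:5]=[CH:4]/C=O>>CO[C@@H:5]1[CH2:2][N:8]=[CH:6][C@H:4]1C=O`, and what barrier does the calculation give for this step?

The step drawn here, read from left to right, is a 1,3-dipolar cycloaddition of a nitrile ylide to an alkene.

The bonds to be made are C6-C4 and C2-C5, and no bond is drawn as breaking. In the nitrile ylide `[CH:6]#[N+:8][CH2-:2]`, C6 carries one hydrogen and a triple bond to N8, which bears the positive charge; N8 is also bonded to C2, a methylene end with the negative charge. In the alkene `CO/[CH:5]=[CH:4]/C=O`, C5 carries a methoxy group and C4 an aldehyde group, and the two are joined by a double bond. C4-C5 drops to a single bond. The carbon-nitrogen triple bond at C6 ends as a double bond, and the product `CO[C@@H:5]1[CH2:2][N:8]=[CH:6][C@H:4]1C=O` is uncharged: a five-membered ring of C2, N8, C6, C4 and C5, with stereocentres at C4 and C5.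

Each barrier stands above the separated molecules; the structures are the gas-phase ones throughout, and a solvent model is laid on them in single-point calculations; one level serves throughout, B3LYP-D3(BJ)/def2-SVP, and the energies are electronic. In the gas phase this step's barrier is 5.6 kcal/mol; in a conductor-like polarizable continuum model of toluene it is 6.6 kcal/mol, and the shift is +1.0 kcal/mol. In the class as counted, 166 steps, the median of the shifts is +1.0 kcal/mol, and +0.5 kcal/mol to +1.5 kcal/mol is the span of eight in ten; this step belongs to those counted and lies within that span. If a further step of this class is in question, add 1.0 kcal/mol to the value in the gas phase, and the result estimates that step's barrier in the conductor-like model of toluene; the margin that goes with the estimate is 0.5 kcal/mol, the farthest that the span runs from its median; no error of a continuum model is in that margin, only the spread of the shift. For the step at hand, 5.6 kcal/mol plus 1.0 kcal/mol gives 6.6 kcal/mol, the very value computed in the conductor-like model of toluene, to the tenth; had nothing been added, 1.0 kcal/mol would lie between the two.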